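`[H]/N=[C:1](/N)[CH2:8]/[C:4](N)=[N:3]/C`

A methylene carbon, C8, sits between two amidine carbons, C1 and C4, in the step as drawn: `[H]/N=[C:1](/N)[CH2:8]/[C:4](N)=[N:3]/C>>[H]/N=[C:1](/N)[N:3](C)[C:4](N)=[CH2:8]`. A class means here the same pattern of bonds that form, break or change their order, between the same elements; its members are steps of two public data sets, computed anew.

Take the reactant one end at a time. C1 carries an amino group and a double bond to an imine nitrogen that bears one hydrogen, and its one link to the rest of the molecule runs through C8. C4 carries its own amino group and a double bond to N3, and N3 bears a methyl group and no hydrogen. C8 bears two hydrogens and is joined to C1 and C4. The molecule is a neutral open chain with no ring as drawn, and it holds four nitrogens. N3 and C1 are unbonded in the reactant, three bonds apart along the chain through C4 and C8.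

The drawn change carries the C1 unit from carbon to nitrogen. C1-N3 forms and C8-C1 breaks in the same step. C8-C4 rises to a double bond, and C4-N3 drops to a single bond. At the saddle point the reacting atoms C1, C8, C4 and N3 form a ring of four atoms. The amino groups, the imine nitrogen and the methyl group stay on the atoms that held them, and all the hydrogens stay in place. The product is again a neutral open chain, with N3 as the new link between C1 and C4: N3 now bears three carbons, C1 bears three nitrogens, and C4 bears a terminal methylene, C8.

Both barriers are electronic energies in the gas phase, counted from the minimum at the reactant end of the path, on geometries from B3LYP-D3(BJ)/def2-SVP. This step's barrier is 62.6 kcal/mol at B3LYP/def2-SVP and 62.3 kcal/mol at B3LYP-D3(BJ)/def2-SVP: it moves by -0.3 kcal/mol. That move has a median of -0.1 kcal/mol in its class (282 steps computed alike) and runs from -0.8 kcal/mol to +0.5 kcal/mol in eight of ten: this step lies inside that span. The class's median move, -0.1 kcal/mol, is small: what counts on a next step of this class computed alike is the allowance: the barrier at B3LYP/def2-SVP with the median added came within 0.7 kcal/mol of the barrier at B3LYP-D3(BJ)/def2-SVP in eight of ten or more of these steps. On this step itself 62.6 kcal/mol with the median added gives 62.5 kcal/mol, 0.2 kcal/mol from the 62.3 kcal/mol at B3LYP-D3(BJ)/def2-SVP: within that allowance; with nothing added the two barriers lie 0.3 kcal/mol apart; this step is one of the 282 steps counted.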